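`Cc1ccc([N+:3](=[CH2:9])[CH-:8]/[CH:2]=[CH:4]\[CH3:1])cc1`

B: When H1 stands between C1 and C9 at the saddle point, how far has each of its two bonds come?

A: Take the drawing: `Cc1ccc([N+:3](=[CH2:9])[CH-:8]/[CH:2]=[CH:4]\[CH3:1])cc1>>Cc1ccc([N:3]([CH3:9])/[CH:8]=[CH:2]\[CH:4]=[CH2:1])cc1`

B: What is this step?

A: The step drawn here, read from left to right, is a [1,6] shift of hydrogen from a methyl group, cis to the dipole on the far carbon of the vinyl group, to the methylene end of a vinyl azomethine ylide, giving an N-methyl-1-aminodiene.

B: Which bonds does the drawing change?

A: H1-C1 breaks and H1-C9 forms. Along the chain between those carbons, C1-C4 rises to a double bond, C4-C2 drops to a single bond, C2-C8 rises to a double bond, and N3-C9 drops to a single bond.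

B: What sits on the reacting atoms?

A: C1 is a methyl carbon bonded to C4. C9 is a methylene carbon bonded to N3, and N3 also bears the aryl ring with its methyl group. As drawn, N3 has a positive formal charge and C8 a negative one.

B: Both of those formal charges are gone in the product. Does the moving hydrogen change its charge on the way to the saddle point, and do C1 and C9?

A: By bond order is meant the Wiberg bond order in the IAO basis, by charge the IAO charge, at B3LYP-D3(BJ)/def2-SVP. H1 carries a charge of 0.13 e on H1 at the reactant end of the path, then a charge of 0.14 e on H1 at the transition state. C1 holds a charge of -0.39 e on C1 at the reactant end of the path, then a charge of -0.37 e on C1 at the transition state. C9 holds a charge of -0.34 e on C9 at the reactant end of the path, then a charge of -0.31 e on C9 at the transition state.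

B: Now the saddle point itself. How long are the two bonds there?

A: The optimised structure has 1.56 Å for H1-C9 and 1.25 Å for H1-C1, and it has a single imaginary frequency of 783i cm-1.

B: And what are the distances at the two ends of the path?

A: Those ends carry an H1-C1 distance of 1.12 Å at the reactant end of the path and an H1-C9 distance of 1.10 Å at the product end of the path.

B: Back to my question, then: how far has each bond come in bond order?

A: H1-C9 has made 29% of its change in bond order at the transition state, and H1-C1 has made 30% of its change in bond order. H1-C1 and H1-C9 are about equally far along at the transition state, with a synchronicity of 0.97 at the transition state.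

B: What of the chain bonds in that structure?

A: The calculation has a bond order of 1.26 for C1-C4 at the transition state, a bond order of 1.50 for C4-C2 and a bond order of 1.40 for C2-C8. Beside them stands a bond order of 1.22 for N3-C9.

B: Where between reactant and product does that place the structure?

A: The transition state is early, and the path has a single stage.

B: How high is the climb?

A: Unless something else is named, an energy here is a free energy (low modes after Grimme, 1 atm) at ωB97M-V/def2-TZVP on geometries from B3LYP-D3(BJ)/def2-SVP in the gas phase and a barrier is counted from the reactant at its lowest located minimum. In the calculation the step has a barrier that comes to 7.5 kcal/mol above the reactant at its lowest located minimum, in free energy (low modes after Grimme, 1 atm) at ωB97M-V/def2-TZVP//B3LYP-D3(BJ)/def2-SVP in the gas phase.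

B: And where does it end?

A: The calculation closes the step with a reaction energy that comes to -26.8 kcal/mol between the reactant and the product, each at its lowest located minimum, in free energy (low modes after Grimme, 1 atm) at ωB97M-V/def2-TZVP//B3LYP-D3(BJ)/def2-SVP in the gas phase.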